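I begin at the reactant end, with the drawing and nothing else. The reaction as drawn is `C[N:2]=[N+:7]=[N-:8].C/[CH:5]=[CH:3]\[N+](=O)[O-]>>C[N:2]1[N:7]=[N:8][C@H:3]([N+](=O)[O-])[C@@H:5]1C`. I read the left side atom by atom. One molecule is a chain of three nitrogens, N2, N7 and N8, with a methyl group on N2. N7 carries a formal plus charge and N8 a formal minus charge. N2 and N7 are joined by a double bond, and so are N7 and N8. The other molecule has C5 and C3 joined by a double bond. C5 bears a methyl group and C3 bears the nitro group.

Now the right side. N2 is bonded to C5 and N8 is bonded to C3. So two bonds form, N2-C5 and N8-C3. The ring holds N2, N7, N8, C3 and C5, five atoms in all. N2-N7 drops to a single bond. C5-C3 drops to a single bond. On this side N7 and N8 carry no formal charge, and a double bond joins them. One methyl group stays on N2, the other stays on C5, and the nitro group stays on C3. C3 and C5 each keep one hydrogen and are drawn as stereocentres. That settles the bookkeeping. The step drawn here, read from left to right, is a 1,3-dipolar cycloaddition of an azide to an alkene.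

What is open now is the path itself. I fix what my energies and bond orders mean. Unless something else is named, barriers are counted from the complex of the two partners and given in electronic energy, in the gas phase, at B3LYP-D3(BJ)/def2-SVP. Bond orders are Wiberg bond orders in the IAO basis.

I look at the pairs that must join: N2 with C5, N8 with C3. 2% of the way along the stretch of the path in which the bonds change, the electronic energy at B3LYP-D3(BJ)/def2-SVP in the gas phase lies 8.0 kcal/mol above the complex of the two partners; N2-C5 measures 2.51 Å (bond order 0.07), N8-C3 measures 2.69 Å (0.04).

Where does the transition state lie? The transition state lies at 46% of the stretch of the path in which the bonds change. How high does it stand? The calculation puts the climb at a barrier of 18.6 kcal/mol in electronic energy above the complex of the two partners at B3LYP-D3(BJ)/def2-SVP in the gas phase. Beside that stands a barrier of 21.6 kcal/mol in electronic energy above the complex of the two partners at ωB97M-V/def2-TZVP//B3LYP-D3(BJ)/def2-SVP in the gas phase.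

How far have the two forming bonds come there? The two forming bonds have made 36% of their change in bond order at the transition state, on average: by that measure (under 40% early, over 60% late) it is early; where it lies on the way, in per cent of the stretch, is another measure. Along the path the bonds change in one stage.

I take one more look at N2-C5 and N8-C3. 99% of the way along the stretch of the path in which the bonds change, the electronic energy at B3LYP-D3(BJ)/def2-SVP in the gas phase lies 13.4 kcal/mol below the complex of the two partners; N2-C5 measures 1.53 Å (bond order 0.92), N8-C3 measures 1.57 Å (0.94). The point at 99% of that stretch is not the path's end: its energy stands 6.9 kcal/mol above the minimum at the product end of the path. I note a reaction energy that comes to -20.3 kcal/mol in electronic energy between the minima at the two ends of the path at B3LYP-D3(BJ)/def2-SVP in the gas phase.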